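A: Start from the drawing, `C[C:6](/N=[CH:8]/[NH2:5])=[CH:4]/[CH3:7]`. C6 carries a methyl group, the imine-type nitrogen and the double bond to C4. C4 is joined to the methyl carbon C7, which bears H7. On the other side of the nitrogen sits C8, and C8 carries the amino nitrogen N5.

B: And the products?

A: `[CH2:7]=[CH:4][C:6]1(C)[CH:8]=N1` and `[NH3:5]`. C6-C8 forms and closes a three-membered ring with the nitrogen between them. N5-H7 forms, C7-H7 breaks, N5-C8 breaks, so N5 departs as ammonia. The drawn double bond moves: C6-C4 drops to a single bond and C7-C4 rises to a double bond, leaving a vinyl group on C6.

B: The reacting atoms make a ring of six atoms at the transition state. What would one expect from the structures alone?

A: The forecaster reasoned that H7 sits on a weakly activated methyl group. It reasoned that the amino group should be a reluctant leaving group and that the small unsaturated ring should be costly, so it expected a very high barrier. The forecaster argued that a costly product should push the transition state late. It expected the ring to be largely closed there and ammonia largely detached.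

B: And the sequence?

A: The forecaster thought that C7-H7 would stretch before N5-C8 gives way. It expected this split between hydrogen motion and heavy-atom motion to give the path two stages through one saddle.

B: Then walk the path. Conventions before anything else.

A: For what comes next, energies are given in electronic energy at B3LYP-D3(BJ)/def2-SVP in the gas phase, unless something else is named, and a barrier is counted from the minimum at the reactant end of the path. Also, the bond orders are of Wiberg's kind, in the IAO basis.

B: Pick a point on the climb and look at the ring closure beside the hydrogen.

A: The calculation gives this much for the four bonds: at 25% of the stretch of the path in which the bonds change the electronic energy at B3LYP-D3(BJ)/def2-SVP in the gas phase is 70.4 kcal/mol above the minimum at the reactant end of the path, with C6-C8 at 1.66 Å (bond order 0.50), N5-H7 at 1.72 Å (0.12), N5-C8 at 1.42 Å (1.11), C7-H7 at 1.13 Å (0.79).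

B: Where does the top lie from there?

A: According to the calculation, the transition state comes at 37% of the stretch of the path in which the bonds change. On the position of the saddle: the blind forecast that the transition state would be late does not hold: judged by how far the bond changes have come, the transition state is central.

B: How high is it?

A: The calculation gives a barrier of 84.2 kcal/mol in electronic energy above the minimum at the reactant end of the path at B3LYP-D3(BJ)/def2-SVP in the gas phase. With the second functional on the same geometry it gives a barrier of 84.3 kcal/mol in electronic energy above the minimum at the reactant end of the path at ωB97M-V/def2-TZVP//B3LYP-D3(BJ)/def2-SVP in the gas phase.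

B: Against the estimate from the structures?

A: On the height: the blind forecast of 62.0 kcal/mol for the barrier in electronic energy above the minimum at the reactant end of the path at B3LYP-D3(BJ)/def2-SVP in the gas phase came out 22.2 kcal/mol too low.

B: Now the two bonds to H7. Does the hydrogen leave one atom as it arrives at the other?

A: The calculation says that along the path C7-H7 and N5-H7 change together.

B: And the bond to the leaving nitrogen?

A: On the sequence: the blind forecast that C7-H7 would change before N5-C8 along the path holds: along the path C7-H7 changes before N5-C8. For the ring closure, along the path C6-C8 changes before N5-C8.

B: Does that spread divide the path?

A: On the shape of the path: the blind forecast that the path would run in two stages does not hold: the path has a single stage.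

B: Then look at the far end, at how ammonia stands relative to C8 and whether the ring bond has settled.

A: There the calculation finds that at 100% of the stretch of the path in which the bonds change the electronic energy at B3LYP-D3(BJ)/def2-SVP in the gas phase is 63.4 kcal/mol above the minimum at the reactant end of the path, with C6-C8 at 1.46 Å (bond order 0.95), N5-H7 at 1.03 Å (0.90), N5-C8 at 2.17 Å (0.20), C7-H7 at 2.26 Å (0.02).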